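What has to happen when `[CH:3]#[C:8]C(F)(F)F` meets a molecule such as `[O-:1][S+:9]=[C:2](C1CC1)C1CC1`, and what changes along with the barrier when the group on C2 is varied?

Start with the bonds. Two new bonds have to form, C2-C8 and O1-C3. Each joins one end of the sulfur-bearing molecule to one end of the triple bond: C2 pairs with C8, the carbon with the trifluoromethyl group, and O1 pairs with C3, the carbon with the hydrogen. C2-S9 drops to a single bond, and C8-C3 goes from a triple bond to a double bond as drawn. The formal charges on S9 and O1 are gone in the product, a five-membered ring running through C2, S9, O1, C3 and C8. At the transition state the reacting atoms form a ring of five atoms. With every reacting atom labelled, the hydrogen member reads `[CH2:2]=[S+:9][O-:1].FC(F)(F)[C:8]#[CH:3]>>FC(F)(F)[C:8]1=[CH:3][O:1][S:9][CH2:2]1`.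

All four members share these changes, and the alkyne stays the same throughout. The one place that differs is C2, directly next to S9 and at the end of the new bond to C8. The hydrogen member `[CH2:2]=[S+:9][O-:1]` has two hydrogens there. The other three carry carbon groups on C2. In the cyclopropyl member `[O-:1][S+:9]=[C:2](C1CC1)C1CC1`, each of the two three-membered rings is joined through a ring carbon. The cyanomethyl member `N#CC[C:2](CC#N)=[S+:9][O-:1]` and the methoxymethyl member `COC[C:2](COC)=[S+:9][O-:1]` form a pair: each has two methylene carbons on C2, and the cyano group or the methoxy group stands on each methylene carbon, outside the reacting ring.

How high is the climb to the transition state? Energies are given in electronic energy at ωB97M-V/def2-TZVP//B3LYP-D3(BJ)/def2-SVP in the gas phase, unless something else is named, and a barrier is counted from the separated molecules. Set the hydrogen member beside the methoxymethyl member, and the barrier in electronic energy above the separated molecules at ωB97M-V/def2-TZVP//B3LYP-D3(BJ)/def2-SVP in the gas phase for the methoxymethyl member, 16.0 kcal/mol, is lower than that for the hydrogen member, 17.8 kcal/mol. For the two remaining members, the barrier in electronic energy above the separated molecules at ωB97M-V/def2-TZVP//B3LYP-D3(BJ)/def2-SVP in the gas phase for the cyclopropyl member, 18.7 kcal/mol, and that for the cyanomethyl member, 19.2 kcal/mol, are about the same. Across the four, the calculation spans a range of 3.2 kcal/mol between the lowest and the highest value of the barrier in electronic energy above the separated molecules at ωB97M-V/def2-TZVP//B3LYP-D3(BJ)/def2-SVP in the gas phase in the series.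

Which other quantity moves from member to member along with these barriers? Take the whole step from the separate molecules to the ring: in rising order of the reaction energy in electronic energy between the separate, relaxed molecules of the two sides at ωB97M-V/def2-TZVP//B3LYP-D3(BJ)/def2-SVP in the gas phase: the methoxymethyl member, -61.3 kcal/mol; the hydrogen member, -60.1 kcal/mol, and the cyanomethyl member, -59.6 kcal/mol, about the same; the cyclopropyl member, -55.8 kcal/mol.

Now the two new bonds at the transition state, one at a time. Looking at the bond that starts on the varied carbon, in rising order of the length of C2-C8 at the transition state: the hydrogen member, 2.24 Å; the cyanomethyl member, 2.35 Å; the methoxymethyl member, 2.40 Å; the cyclopropyl member, 2.53 Å.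

Does the C2-C8 distance go along with the barrier?

Among the four members, in two of the four pairs that differ in both, the lower barrier in electronic energy above the separated molecules at ωB97M-V/def2-TZVP//B3LYP-D3(BJ)/def2-SVP in the gas phase goes with the shorter C2-C8 distance at the transition state, in the other two with the longer: the two do not go one way together.

Now the bond on the opposite side of the ring. In the optimised structures, in rising order of the length of O1-C3 at the transition state: the cyclopropyl member, 1.90 Å; the methoxymethyl member, 2.01 Å; the cyanomethyl member, 2.05 Å; the hydrogen member, 2.14 Å.

Does the O1-C3 distance go along with the barrier?

Among the four members, in two of the four pairs that differ in both, the lower barrier in electronic energy above the separated molecules at ωB97M-V/def2-TZVP//B3LYP-D3(BJ)/def2-SVP in the gas phase goes with the shorter O1-C3 distance at the transition state, in the other two with the longer: the two do not go one way together.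

Bond orders come next. The bond orders are of Wiberg's kind, in the IAO basis, at B3LYP-D3(BJ)/def2-SVP. For the bond to oxygen, in rising order of the share of its change in bond order that O1-C3 has made at the transition state: the hydrogen member, 26%, and the cyanomethyl member, 29%, and the methoxymethyl member, 30%, about the same; the cyclopropyl member, 36%. On the carbon-carbon side, C2-C8 has covered 32% of the way to its product bond order at the transition state of the hydrogen member, and C2-C8 has covered 28% of the way to its product bond order at the transition state of the cyanomethyl member. Likewise, C2-C8 has covered 25% of the way to its product bond order at the transition state of the methoxymethyl member, and C2-C8 has covered 22% of the way to its product bond order at the transition state of the cyclopropyl member. The pair with the methylene carbons has a feature to note: at the transition state of the cyanomethyl member, O1-C3 and C2-C8 are about equally far along, and at the transition state of the methoxymethyl member, O1-C3 and C2-C8 are about equally far along. As for the place of the saddle point on the path, the transition state is early in all four members.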